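Hydrogen member: `CN1[CH2:6][CH:5]=[CH:7][CH2:4]1>>Cn1[cH:6][cH:5][cH:7][cH:4]1.[H][H]`. Acetoxy member: `CC(=O)O[C:7]1=[CH:5][CH2:6]N(C)[CH2:4]1>>CC(=O)O[c:7]1[cH:5][cH:6]n(C)[cH:4]1.[H][H]`. The two reactions drawn here belong to one class: read from left to right, each is a loss of dihydrogen from a five-membered ring (a 1,4-elimination across the ring).

One change separates the two structures: C7 carries a hydrogen atom in the hydrogen member and an acetoxy group in the acetoxy member. Each reactant is a dihydropyrrole, a five-membered ring of four carbons and one nitrogen, with a methyl group on the nitrogen. Going round the ring from the nitrogen, the atoms run C6, C5, C7, C4. C6 and C4 are the two methylene carbons bonded to the nitrogen; C5 and C7 share the ring double bond. H6 sits on C6 and H4 on C4. In both members H6-C6 and C4-H4 break, and the new bond H6-H4 forms. C5-C7 drops to a single bond, while C6-C5 and C7-C4 each rise to a double bond. The acetoxy group is bonded through its ester oxygen to C7, a carbon of the ring double bond. C7 is the direct neighbour of C4, which bears H4, and C5 stands between C7 and C6. The products are dihydrogen and a pyrrole ring with the methyl group still on the nitrogen; in the acetoxy member, the acetoxy group stays on C7.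

Both members' barriers are counted from the reactant at its lowest located minimum; a gap is called only where it is larger than 1.0 kcal/mol; all barriers here are electronic energies in the gas phase; both levels are asked on one set of geometries, optimised at B3LYP-D3(BJ)/def2-SVP. At B3LYP-D3(BJ)/def2-SVP the barrier is 45.2 kcal/mol for the hydrogen member and 47.4 kcal/mol for the acetoxy member; between the two lies a gap of 2.2 kcal/mol, the hydrogen member being the lower. The barriers at B3LYP-D3(BJ)/def2-TZVP are 46.1 kcal/mol for the hydrogen member and 48.3 kcal/mol for the acetoxy member; the gap is 2.2 kcal/mol, and the lower barrier is the hydrogen member's. Going from B3LYP-D3(BJ)/def2-SVP to B3LYP-D3(BJ)/def2-TZVP, the barrier of the hydrogen member moves by +0.9 kcal/mol, that of the acetoxy member by +0.9 kcal/mol; the gap, the acetoxy member's barrier less the hydrogen member's, stays at +2.2 kcal/mol: no move, to the tenth. For the 213 pairs counted in this class, which 178 reactions make up, by size, the median move is 0.9 kcal/mol for a barrier and 0.1 kcal/mol for a gap, and eight gaps of ten move by 0.2 kcal/mol or less; where the gap is called at B3LYP-D3(BJ)/def2-SVP, in 60 pairs, the order holds at B3LYP-D3(BJ)/def2-TZVP in 56, turns in none and is too close to call in 4; this pair is one of those counted. Should a further pair of this class come up, the estimate of the gap at B3LYP-D3(BJ)/def2-TZVP is the gap at B3LYP-D3(BJ)/def2-SVP, to within 0.2 kcal/mol in eight cases of ten; a single barrier is another matter: its median move, 0.9 kcal/mol, is at least twice the gap's, 0.1 kcal/mol; what is counted is how the change of level carries through a pair, not the error of either level. This pair's gap moves by 0.0 kcal/mol, within the 0.2 kcal/mol that eight of ten keep; the pair's order holds: the hydrogen member has the lower barrier at B3LYP-D3(BJ)/def2-SVP and at B3LYP-D3(BJ)/def2-TZVP.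

How often such an estimate holds was counted on some computed cases of the class; for further cases it may hold less often.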